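At the reactant end of the path stand two molecules, a diazo compound and an alkene, and the step as drawn joins them: `C[CH:3]=[N+:9]=[N-:7].CC(C)(C)O[C:6](C)=[CH2:1]>>CC(C)(C)O[C@:6]1(C)[C@H:3](C)[N:9]=[N:7][CH2:1]1`. As drawn, from left to right, this step is a 1,3-dipolar cycloaddition of a diazo compound to an alkene.

Start with what the drawing shows. In the diazo compound, C3 bears a methyl group and one hydrogen and is doubly bonded to N9, which carries the formal positive charge. N9 is doubly bonded in turn to N7, which carries the formal negative charge. In the alkene, C6 bears a methyl group and a tert-butoxy group, attached through its oxygen, and is doubly bonded to C1, a methylene end.

Reading across the arrow, two bonds form: C3-C6 and N7-C1. The product holds a ring of five atoms, running C3, C6, C1, N7, N9 and back to C3. C3-N9 drops to a single bond, and so does C6-C1. N9-N7 is drawn as a double bond on both sides of the arrow. C3 keeps its methyl group, C6 keeps both of its substituents, and the two carbons are drawn as stereocentres in the product.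

The drawing leaves open the energy of the path and the place of its saddle point. Two conventions apply to the computed values. Unless the sentence names something else, read every energy as electronic energy at B3LYP-D3(BJ)/def2-SVP in the gas phase and every barrier as measured from the complex of the two partners. Bond orders are Wiberg bond orders in the IAO basis and charges are IAO charges.

Where on this path does the transition state lie? The transition state lies at 42% of the stretch of the path in which the bonds change. The pairs of atoms to watch at the transition state are C3 with C6 and N7 with C1. In the calculation, once 42% of the stretch of the path in which the bonds change lies behind, the electronic energy at B3LYP-D3(BJ)/def2-SVP in the gas phase has come to 22.4 kcal/mol above the complex of the two partners; C3-C6 measures 2.22 Å (bond order 0.36), N7-C1 measures 2.24 Å (0.34).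

How high is the barrier to this step? The calculation gives a barrier that comes to 22.4 kcal/mol in electronic energy above the complex of the two partners at B3LYP-D3(BJ)/def2-SVP in the gas phase. Beside it stands a barrier that comes to 24.8 kcal/mol in electronic energy above the complex of the two partners at ωB97M-V/def2-TZVP//B3LYP-D3(BJ)/def2-SVP in the gas phase.

How far have the two forming bonds come at the transition state, and does that make it early or late? Early or late is judged here by the bond orders: on average the two forming bonds have come 36% of their way at the transition state (early under 40%, late over 60%), which makes it early; the place on the way, in per cent of the stretch, is a second measure. Along the path the bonds change in one stage.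

Past the saddle point, the bonds to read are again C3-C6 and N7-C1. On the computed path, once 99% of the stretch of the path in which the bonds change lies behind, the electronic energy at B3LYP-D3(BJ)/def2-SVP in the gas phase has come to 12.9 kcal/mol below the complex of the two partners; C3-C6 measures 1.64 Å (bond order 0.91), N7-C1 measures 1.62 Å (0.92). From the point at 99% of that stretch the energy has 8.1 kcal/mol yet to fall to the minimum at the product end of the path. The calculation arrives at a reaction energy of -21.0 kcal/mol in electronic energy between the minima at the two ends of the path at B3LYP-D3(BJ)/def2-SVP in the gas phase. With the geometries unchanged, a better level, ωB97M-V/def2-TZVP, gives this step a reaction energy of -29.0 kcal/mol.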